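`COc1ccc(C[S:6]C)cc1.N#C[CH2:1][Br:2]`

Sulfur S6 in `COc1ccc(C[S:6]C)cc1` carries a methyl group and a methylene group, and that methylene leads to a benzene ring with a methoxy group in the para position. Carbon C1 in `N#C[CH2:1][Br:2]` carries a cyano group and the bromine Br2. Both molecules are neutral as drawn. The reaction is `COc1ccc(C[S:6]C)cc1.N#C[CH2:1][Br:2]>>COc1ccc(C[S@+:6](C)[CH2:1]C#N)cc1.[Br-:2]`. On the right S6 bears a positive charge and three carbon substituents, and Br2 stands apart as bromide. The bond S6-C1 forms and C1-Br2 breaks in the same step. As drawn, from left to right, this step is a bimolecular alkylation of a sulfide by an alkyl halide to a sulfonium salt.

From these structures the forecaster reasoned that soft and polarisable sulfur would be a good partner for the carbon-bromine electrophile. The forecaster thought that the methoxy group should help S6 donate a bit more readily than a plain dialkyl sulfide would, which is probably mistaken, since the methylene group keeps S6 out of conjugation with the ring. The forecaster argued that the cyano group on C1 would lower the energy of the transition state through conjugation. Bromide was expected to be a good leaving group because its charge should spread well. The forecaster concluded that the barrier should lie below that of a plain alkyl bromide with a sulfide. For the overall step, the forecaster thought that the cyanomethyl arm would destabilise the sulfonium cation. That effect should offset part of the gain from the new carbon-sulfur bond. The forecaster reasoned that the polar medium would stabilise the separated ions.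

Any value for the barrier needs a stated starting point and method. Unless something else is named, an energy here is an electronic energy at ωB97M-V/def2-TZVP on geometries from B3LYP-D3(BJ)/ma-def2-SVP (with p functions on hydrogen) in a conductor-like polarizable continuum model of acetonitrile, and a barrier is counted from the separated molecules; the geometries were optimised in that medium too. The calculation places the saddle point at an 18.5 kcal/mol barrier in electronic energy above the separated molecules at ωB97M-V/def2-TZVP//B3LYP-D3(BJ)/ma-def2-SVP (with p functions on hydrogen) in a conductor-like polarizable continuum model of acetonitrile. The blind forecast of 19.0 kcal/mol for the barrier in electronic energy above the separated molecules at ωB97M-V/def2-TZVP//B3LYP-D3(BJ)/ma-def2-SVP (with p functions on hydrogen) in a conductor-like polarizable continuum model of acetonitrile was 0.5 kcal/mol too high, which counts as a hit.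

The same saddle point also carries a 21.4 kcal/mol barrier in electronic energy above the complex of the two partners at ωB97M-V/def2-TZVP//B3LYP-D3(BJ)/ma-def2-SVP (with p functions on hydrogen) in a conductor-like polarizable continuum model of acetonitrile. A second figure speaks to the distance between the two zeros. Counted from the complex of the two partners the barrier in electronic energy at B3LYP-D3(BJ)/ma-def2-SVP (with p functions on hydrogen) in a conductor-like polarizable continuum model of acetonitrile is 3.9 kcal/mol higher than counted from the separated molecules. One caution: in a basis of this size each partner borrows the other's basis functions once the two are close, which lowers the complex and the transition state by a few kcal/mol against the separated molecules (basis-set superposition).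

The next thing to vary is the method applied to the unchanged structures. With the saddle point and the minima on both sides kept as optimised at B3LYP-D3(BJ)/ma-def2-SVP (with p functions on hydrogen), the barrier in electronic energy above the separated molecules in a conductor-like polarizable continuum model of acetonitrile comes to 9.0 kcal/mol at B3LYP-D3(BJ)/ma-def2-SVP (with p functions on hydrogen), 17.3 kcal/mol at M06-2X/def2-TZVP, 18.7 kcal/mol at ωB97X-D/def2-TZVP and 18.5 kcal/mol at ωB97M-V/def2-TZVP.

Where the step leads is the last question. The path ends with a reaction energy of -8.0 kcal/mol in electronic energy between the minima at the two ends of the path at ωB97M-V/def2-TZVP//B3LYP-D3(BJ)/ma-def2-SVP (with p functions on hydrogen) in a conductor-like polarizable continuum model of acetonitrile. The same two ends show a reaction energy of -8.9 kcal/mol in electronic energy between the minima at the two ends of the path at B3LYP-D3(BJ)/ma-def2-SVP (with p functions on hydrogen) in a conductor-like polarizable continuum model of acetonitrile. The overall step has a reaction energy of -3.4 kcal/mol in electronic energy between the separate, relaxed molecules of the two sides at ωB97M-V/def2-TZVP//B3LYP-D3(BJ)/ma-def2-SVP (with p functions on hydrogen) in a conductor-like polarizable continuum model of acetonitrile. The blind forecast of -2.0 kcal/mol for the reaction energy in electronic energy between the separate, relaxed molecules of the two sides at ωB97M-V/def2-TZVP//B3LYP-D3(BJ)/ma-def2-SVP (with p functions on hydrogen) in a conductor-like polarizable continuum model of acetonitrile was 1.4 kcal/mol too high, which counts as a hit.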